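`C1C[C@H:2]2[N:4]=[N:5][C@@H:3]1[CH:8]=[N:7]2>>C1C[CH:2]=[N:7][CH:8]=[CH:3]1.[N:5]#[N:4]`

`C[Se][C@@H]1C[C@@H:2]2[N:4]=[N:5][C@H:3]1[CH:8]=[N:7]2>>C[Se][C@@H]1C[CH:2]=[N:7][CH:8]=[CH:3]1.[N:5]#[N:4]`

The pair shown is made of two reactions of a single class: each time, from left to right as drawn, a retro-Diels-Alder loss of dinitrogen from the bridged adduct of an azine and an alkene or allene.

The hydrogen member and the methylseleno member share one skeleton on the left-hand side: a single bridged molecule in which C2 and C3 are the bridgeheads, joined by three bridges of two atoms each. One bridge is N4 and N5, double-bonded to each other; one is N7 and C8, also double-bonded, with N7 on C2 and C8 on C3; the third is two saturated ring carbons. On the right-hand side stand two molecules: dinitrogen, made of N4 and N5, and a six-membered ring running C2, N7, C8, C3 and back through those two saturated carbons. Two bonds break, C3-N5 and N4-C2. N5-N4 rises to a triple bond, C2-N7 and C3-C8 each rise to a double bond, and N7-C8 drops to a single bond. The one group that changes stands on the saturated carbon bonded to C3: the hydrogen member has a hydrogen there, the methylseleno member has the methylseleno group. On both sides of the reaction that carbon is next to C3 and separated from C2 by the other saturated carbon.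

What is compared throughout is the electronic reaction energy in the gas phase; lower means further towards the negative; at 1.0 kcal/mol or less apart, two reaction energies are too close to call; at neither level is a structure relaxed again: reactants and products stand as optimised at B3LYP-D3(BJ)/def2-SVP; both reaction energies are defined alike: the difference between the separate, relaxed molecules of the two sides, with the left-hand side subtracted.

Taken at B3LYP-D3(BJ)/def2-SVP, the reaction energy is -30.2 kcal/mol in the hydrogen member's case and -32.1 kcal/mol in the methylseleno member's: a difference of 1.9 kcal/mol, and the methylseleno member lies lower.

At B3LYP-D3(BJ)/def2-TZVP the reaction energy of the hydrogen member is -35.5 kcal/mol and that of the methylseleno member -38.1 kcal/mol, so that the methylseleno member lies 2.6 kcal/mol lower.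

Subtracting the hydrogen member's reaction energy from the methylseleno member's gives the energy of a formal exchange: the methylseleno member's reaction forwards, the hydrogen member's backwards.

On going from B3LYP-D3(BJ)/def2-SVP to B3LYP-D3(BJ)/def2-TZVP the reaction energy of the hydrogen member shifts by -5.3 kcal/mol, the one of the methylseleno member by -6.0 kcal/mol; that takes the difference from -1.9 kcal/mol to -2.6 kcal/mol: a change of 0.7 kcal/mol.

From 385 reactions of this class 416 pairs were formed and counted: the median sizes are 5.7 kcal/mol for the shift of a reaction energy and 0.2 kcal/mol for the change of a difference; in eight pairs out of ten the change stays at 0.5 kcal/mol or less; a lower member can be named at B3LYP-D3(BJ)/def2-SVP in 191 pairs: at B3LYP-D3(BJ)/def2-TZVP the same member is lower in 182, the other in none, and the call is too close in 9; the pairs counted for the class include this pair.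

For a pair of the class that was not counted, take the difference as it stands at B3LYP-D3(BJ)/def2-SVP and use that value at B3LYP-D3(BJ)/def2-TZVP: eight pairs out of ten stay within 0.5 kcal/mol; the ranking is kept in 182 of 191 ranked pairs; single reaction energies are shifted at least twice as much, 5.7 kcal/mol against 0.2 kcal/mol in the median; the accuracy of either level is not what these counts test.

This pair's own difference changes by 0.7 kcal/mol between the two settings, outside the rule's 0.5 kcal/mol; at B3LYP-D3(BJ)/def2-SVP as at B3LYP-D3(BJ)/def2-TZVP, the lower reaction energy belongs to the methylseleno member.

How often such an estimate holds was counted on some computed cases of the class; for further cases it may hold less often.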